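Bonds to make, read off `COC(=O)[C:2]#[N+:4][N-:6]C.C[C:5]#[C:1]c1ccoc1>>COC(=O)[c:2]1[n:4][n:6](C)[c:5](C)[c:1]1-c1ccoc1`: C2-C1 and N6-C5. Two bonds form and nothing leaves; every atom of both molecules ends up in the product. As drawn, from left to right, this step is a 1,3-dipolar cycloaddition of a nitrile imine to an alkyne.

Who sits where, for later: C2 carries the ester group and is drawn triple-bonded to N4. N4 holds the positive formal charge and joins N6, which carries the negative formal charge and a methyl group. In the alkyne, C1 carries the furan ring and C5 a methyl group. Closing both new bonds links the two molecules at both ends, so a five-membered ring results, running C2, N4, N6, C5, C1. C2-N4 and C1-C5 are drawn as triple bonds on the left and stand as ring bonds on the right.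

At the saddle point the reacting atoms form a ring of five atoms. That saddle point and the minima on both sides were optimised at B3LYP-D3(BJ)/def2-SVP, and every other level here is a single point on those structures. How high is the barrier for this step? How much does that number differ from one level to another?

For the numbers, here the level is B3LYP-D3(BJ)/def2-SVP in the gas phase, energies are told in electronic energy and a barrier is measured from the separated molecules, save where something else is named. Two other levels to visit: B3LYP/6-31G(d), then ωB97X-D/def2-SVP, which shares its basis set with the geometry's own level. Shifts before barriers. For the first of the two, going from B3LYP-D3(BJ)/def2-SVP to B3LYP/6-31G(d)//B3LYP-D3(BJ)/def2-SVP, in electronic energy in the gas phase, raises the barrier, counted from the separated molecules, by 8.8 kcal/mol. For the second, going from B3LYP-D3(BJ)/def2-SVP to ωB97X-D/def2-SVP//B3LYP-D3(BJ)/def2-SVP, in electronic energy in the gas phase, raises the barrier, counted from the separated molecules, by 3.3 kcal/mol.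

Now the barriers themselves, in the same order, starting from the geometry's own level. The optimised structures give a 6.2 kcal/mol barrier at B3LYP-D3(BJ)/def2-SVP in the gas phase, in electronic energy, above the separated molecules. The first single point returns a 15.0 kcal/mol barrier at B3LYP/6-31G(d)//B3LYP-D3(BJ)/def2-SVP in the gas phase, in electronic energy, above the separated molecules. The second one returns a 9.5 kcal/mol barrier at ωB97X-D/def2-SVP//B3LYP-D3(BJ)/def2-SVP in the gas phase, in electronic energy, above the separated molecules.

Now the two ends of the step, product against reactants. The starting entry is a -110.0 kcal/mol reaction energy at B3LYP-D3(BJ)/def2-SVP in the gas phase, in electronic energy, between the separate, relaxed molecules of the two sides. Next comes a -100.6 kcal/mol reaction energy at B3LYP/6-31G(d)//B3LYP-D3(BJ)/def2-SVP in the gas phase, in electronic energy, between the separate, relaxed molecules of the two sides. The closing entry is a -119.5 kcal/mol reaction energy at ωB97X-D/def2-SVP//B3LYP-D3(BJ)/def2-SVP in the gas phase, in electronic energy, between the separate, relaxed molecules of the two sides. Outside that comparison, ωB97M-V/def2-TZVP, which benchmarks usually find more accurate, gives this step a reaction energy of -112.6 kcal/mol on the same geometries. ωB97M-V/def2-TZVP also gives this step a barrier of 10.4 kcal/mol, though there it is not clearly the better level.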